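`F[C:5]([CH:3]=[CH2:8])=[CH2:2].c1ccc([C:1](c2ccccc2)=[S:4])cc1`

Two new bonds, C8-C1 and C2-S4, have to be made in `F[C:5]([CH:3]=[CH2:8])=[CH2:2].c1ccc([C:1](c2ccccc2)=[S:4])cc1>>F[C:5]1=[CH:3][CH2:8][C:1](c2ccccc2)(c2ccccc2)[S:4][CH2:2]1`, and three double bonds have to become single.

The step drawn here, read from left to right, is a hetero-Diels-Alder reaction of a diene with a thiocarbonyl compound.

What are the two molecules on the left? The first is a fluorinated diene with a chain of four carbons, running C2, C5, C3, C8, and with double bonds at each end of that chain. The second is thiobenzophenone, a thioketone in which C1 is doubly bonded to the sulfur atom S4.

What stands on the right? There is one molecule, a six-membered ring of five carbons and one sulfur. C8-C1 closes one side of that ring, and C2-S4 closes the other.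

Which bonds are gone? No atom loses a neighbour; what is gone on the product side is three double bonds. C1-S4 drops to a single bond. C5-C2 drops to a single bond. C8-C3 drops to a single bond. One new double bond appears in their place: C3-C5 rises to a double bond, and it is the one double bond of the ring.

What sits at the reacting atoms? C2 and C8 are the two methylene ends of the diene. The two phenyl rings stand on C1, the atom that takes C8. S4 carries no substituent and takes C2, the methylene end attached to C5. The fluorine stands on C5, and C2 is the one ring atom between that carbon and the sulfur.

In this class two molecules become one; a single level serves throughout, B3LYP-D3(BJ)/def2-SVP in the gas phase, for geometries and harmonic frequencies too; both reaction energies are taken between the separate, relaxed molecules of the two sides, the reactant side's energy being taken off the product side's; for the free energies every species is an ideal gas at 1 atm and 298.15 K; the entropy term is minus the temperature times the change of entropy, product side less reactant side, a plus sign for entropy lost. This step's reaction energy is -31.1 kcal/mol in electronic energy and -13.7 kcal/mol in free energy: a correction of +17.4 kcal/mol. By itself the entropy term is +14.7 kcal/mol: of two molecules' translation and rotation only one molecule's is left in the product; what is left of the correction, +2.7 kcal/mol, is zero-point energy and thermal enthalpy. Class aside, over 30,148 computed steps in which two molecules become one, none larger than 28 non-hydrogen atoms, the correction has a median of +18.1 kcal/mol, and four in five lie between +16.0 kcal/mol and +19.8 kcal/mol; for a step whose class is not counted, that gives the rule by the count of molecules: electronic reaction energy plus 18.1 kcal/mol, margin 2.1 kcal/mol. The margin is too narrow for some kinds of joining, though, whose correction is only about 15 kcal/mol. The 160 steps counted for this class have their median correction at +17.9 kcal/mol, and four in five of the corrections lie between +16.9 kcal/mol and +18.9 kcal/mol; this step lies inside that range. For a further step of the class: add 17.9 kcal/mol to its electronic reaction energy to obtain the one in free energy; margin 1.0 kcal/mol (how far that range reaches from its median: at least four in five of the counted steps stay within that margin); a margin here is on the correction alone, not on the reaction energy's own accuracy. Here the rule by the count of molecules yields -13.0 kcal/mol and the calculation -13.7 kcal/mol: a gap of 0.7 kcal/mol, inside that rule's margin of 2.1 kcal/mol. By the class's rule the estimate is -31.1 kcal/mol plus 17.9 kcal/mol, or -13.2 kcal/mol: a gap of 0.5 kcal/mol to the computed -13.7 kcal/mol, inside that rule's margin of 1.0 kcal/mol; on this step the class's rule is the closer of the two.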